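On the drawing `[CH2:2]=[NH+:4][CH2-:6].c1coc([C:7]#[CH:8])n1>>c1coc([C:7]2=[CH:8][CH2:2][NH:4][CH2:6]2)n1`, the two carbon ends of the first molecule carry nothing but hydrogens: C2 and C6 are each a plain methylene end. Between them sits N4, which bears one hydrogen and the formal positive charge; C6 holds the formal negative charge, and C2 is double-bonded to N4. The second molecule is an oxazole ring with a carbon-carbon triple bond on it. C7 carries the ring, attached through the ring carbon that stands between the ring oxygen and the ring nitrogen, and C8 at the open end of the triple bond carries one hydrogen. The two ends of the chain C2, N4, C6 add across the triple bond: C2-C8 forms and C6-C7 forms. C8-C7 drops to a double bond, and C2-N4 drops to a single bond. What is new in the product is a five-membered ring that holds one nitrogen and one carbon-carbon double bond, with the formal charges gone. C7 now bears the oxazole on that double bond, C8 keeps its one hydrogen there, and N4 is a neutral amine nitrogen.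

The numbers of 39 reactions of our own computing, each, as drawn, a 1,3-dipolar cycloaddition of an azomethine ylide to an alkyne, stand together on a card (a summary in numbers, counted over reactions of one class) of this reaction's class; without exception they pair an azomethine ylide with a terminal alkyne; of each the card counts the path that bonds the substituted carbon of the alkyne to an unsubstituted carbon end of the dipole; each holds 7 to 11 non-hydrogen atoms in all. Electronic energies throughout, at ωB97M-V/def2-TZVP//B3LYP-D3(BJ)/def2-SVP in the gas phase; barriers are measured from the separated molecules. On the card the middle eight tenths of the barriers run from -2.4 kcal/mol to 1.9 kcal/mol, around a median of -0.1 kcal/mol. With each member left out in turn, the median of the others misses its barrier by 1.7 kcal/mol on the mean and comes within two kcal/mol for 69% of them. The card's estimate for this reaction, made without it, comes to -0.1 kcal/mol. The barrier that the calculation finds for this reaction is -2.4 kcal/mol. Counted from the separated molecules this barrier is negative: the two first bind to a complex, and the saddle point still lies below where they started. Against the card's middle eight tenths this barrier lies at the span's lower edge, within 0.1 kcal/mol of that end. The estimate missed by 2.3 kcal/mol, too high; that is larger than the card's mean error of 1.7 kcal/mol. The card tells the two forming bonds by their length: in each of its reactions the shorter one and the longer one; at the saddle point, the card has the shorter forming bond (C2-C8 here) between 2.39 Å and 2.53 Å in eight of ten reactions and estimates 2.51 Å; calculated: 2.45 Å; the card has the longer forming bond (C6-C7 here) between 2.51 Å and 2.66 Å in eight of ten reactions and estimates 2.55 Å; calculated: 2.67 Å.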